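`CC(C)(C)[C:1]#[N+:3][N-:4]C.[CH:9]#[CH:8]`

Which bonds have to be made and broken between C1, N3, N4, C8 and C9 in `CC(C)(C)[C:1]#[N+:3][N-:4]C.[CH:9]#[CH:8]>>CC(C)(C)[c:1]1[n:3][n:4](C)[cH:8][cH:9]1`? The step drawn here, read from left to right, is a 1,3-dipolar cycloaddition of a nitrile imine to an alkyne.

Two bonds form: C1-C9 and N4-C8. None of the drawn bonds breaks outright. C1-N3 and C9-C8 remain links between the same atoms, but each is drawn as a triple bond on the left and as a ring bond on the right.

The nitrile imine is `CC(C)(C)[C:1]#[N+:3][N-:4]C`. C1 carries a tert-butyl group and is joined to N3 by a triple bond. N3 bears the formal positive charge and has a single bond to N4. N4 bears the formal negative charge and a methyl group, and it has no hydrogen. The two charged atoms are neighbours, and the molecule as a whole is neutral. The ends of this three-atom unit are C1 and N4, and these are the two atoms that take on new partners.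

The alkyne is `[CH:9]#[CH:8]`, acetylene itself. Its two carbons, C8 and C9, are joined by a triple bond and carry the same thing, one hydrogen each, so the labels alone tell them apart. In the drawing, C9 pairs with C1 and C8 pairs with N4.

The product, `CC(C)(C)[c:1]1[n:3][n:4](C)[cH:8][cH:9]1`, has a new five-membered ring, a pyrazole, and carries no formal charge. In it, C1 bears the tert-butyl group, N4 bears the methyl group, N3 bears no group, and C8 and C9 bear one hydrogen each.

Geometries from B3LYP-D3(BJ)/def2-SVP; on them electronic energies in the gas phase, barriers from the separated molecules. This step's barrier is 7.5 kcal/mol at M06-2X/def2-TZVP and 6.2 kcal/mol at ωB97M-V/def2-TZVP: it moves by -1.3 kcal/mol. For that change the class's median is -1.5 kcal/mol over 103 steps computed alike; eight of ten lie between -2.1 kcal/mol and -1.1 kcal/mol; this step lies inside that span. For a next step of this class computed alike: add the class's median to the barrier at M06-2X/def2-TZVP and allow for 0.6 kcal/mol: so near the sum came to the barrier at ωB97M-V/def2-TZVP in eight of ten or more of these steps. Held against this step: the sum, 6.0 kcal/mol, lies 0.2 kcal/mol from the barrier at ωB97M-V/def2-TZVP, 6.2 kcal/mol: inside the allowance.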